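`C[Si](C)(C)[C@H:3]1[C:2](=O)[CH:6]=[C:1]1Br>>C[Si](C)(C)/[CH:3]=[C:1](\Br)[CH:6]=[C:2]=O`

`C[Si](C)(C)[C@@H:3]1[C:2](=O)[CH:6]=[C:1]1C(F)F>>C[Si](C)(C)/[CH:3]=[C:1](\C(F)F)[CH:6]=[C:2]=O`

Each of the two reactions drawn here, read from left to right, is an electrocyclic ring opening of a cyclobutenone to a vinylketene.

The single change between the two structures is the group on C1: a bromine atom in the bromo member, a difluoromethyl group in the difluoromethyl member. Each reactant has a four-membered carbon ring made up of C1, C3, C2 and C6. C2 is the ketone carbon and carries the oxygen; C6 bears a hydrogen and is double-bonded to C1; C3 is a saturated ring carbon that bears a hydrogen and a trimethylsilyl group. In both members the ring bond C2-C3 breaks, and no new bond forms between atoms previously apart. In the same step C2-C6 rises to a double bond, C1-C3 rises to a double bond, and C6-C1 drops to a single bond. The varied group stands on C1, which lies outside the breaking bond: C1 is bonded directly to C3, one end of that bond, and to C6, which is bonded to the other end, C2. Each product is an open chain. C2 holds the oxygen and C6 by two double bonds, forming the ketene unit, and C6 is joined by a single bond to C1, which is double-bonded to C3. C3 retains the trimethylsilyl group, and C1 retains the bromine atom or the difluoromethyl group.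

One set of geometries, from the gas phase, serves both media; a gap is called only where it is larger than 1.0 kcal/mol; both members' barriers are counted from the reactant at its lowest located minimum; electronic energy and the level B3LYP-D3(BJ)/def2-SVP apply to every barrier here. The bromo member's barrier stands at 22.5 kcal/mol and the difluoromethyl member's at 26.1 kcal/mol in the gas phase: the bromo member has the lower barrier, by 3.6 kcal/mol. In a conductor-like polarizable continuum model of toluene, the bromo member has a barrier of 23.3 kcal/mol and the difluoromethyl member one of 26.6 kcal/mol: the bromo member has the lower barrier, by 3.3 kcal/mol. From the gas phase to the conductor-like model of toluene the bromo member's barrier moves by +0.8 kcal/mol and the difluoromethyl member's by +0.5 kcal/mol; the gap, the difluoromethyl member's barrier less the bromo member's, goes from +3.6 kcal/mol to +3.3 kcal/mol: a move of 0.3 kcal/mol. Taking the counted pairs of the class together, 350 pairs of 307 reactions, a gap moves by 0.2 kcal/mol in the median where a barrier moves by 0.8 kcal/mol (sizes alone), and by 0.4 kcal/mol or less in eight pairs of ten; where the gap is called in the gas phase, in 237 pairs, the order holds in the conductor-like model of toluene in 224, turns in none and is too close to call in 13; the class's count takes in this pair too. Turning to a further pair of the class, carry the gap over from the gas phase to the conductor-like model of toluene unchanged and allow 0.4 kcal/mol, which covers eight cases of ten; the barriers themselves move at least twice as far: 0.8 kcal/mol in the median against 0.2 kcal/mol; none of these numbers says how accurate the continuum model is. The gap of this pair moves by 0.3 kcal/mol, which lies within the 0.4 kcal/mol that covers eight cases of ten; the pair's order holds: the bromo member has the lower barrier in the gas phase and in the conductor-like model of toluene.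

How often such an estimate holds was counted on some computed cases of the class; for further cases it may hold less often.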